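`F[c:3]1nc[cH:8][n:6][n:5]1.FC(F)(F)c1ccc(C[C:7]#[CH:1])cc1`

One partner is a ring of six atoms, three of them nitrogen. Fluorine sits on C3, which is bonded to N5. C8 carries a hydrogen and is bonded to N6, and N5 and N6 are bonded to each other. The other partner has a triple bond between C7 and C1: C1 is the terminal carbon with its hydrogen, and C7 bears a methylene group leading to a benzene ring with a trifluoromethyl group on the opposite corner.

The reaction as drawn is `F[c:3]1nc[cH:8][n:6][n:5]1.FC(F)(F)c1ccc(C[C:7]#[CH:1])cc1>>FC(F)(F)c1ccc(C[c:7]2[c:3](F)nc[cH:8][cH:1]2)cc1.[N:6]#[N:5]`. C3-C7 and C8-C1 form, C3-N5 and N6-C8 break, and N5 and N6 leave as dinitrogen.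

What kind of step is this, and what does its path look like?

As drawn, from left to right, this step is a Diels-Alder reaction of a triazine or pyridazine with an alkyne in which dinitrogen leaves in the same kinetic step.

From the saddle point the path followed at this level leads down to the aromatic ring and dinitrogen and passes the bicyclic adduct's geometry without stopping at a minimum.

How high is the saddle point, and what becomes of that figure when the kind of energy, the level or the medium is changed? Throughout, the level is ωB97M-V/def2-TZVP//B3LYP-D3(BJ)/def2-SVP in the gas phase, the energies are given in electronic energy and a barrier is counted from the complex of the two partners, unless something else is named. The calculation finds a barrier that comes to 27.7 kcal/mol above the complex of the two partners, in electronic energy at ωB97M-V/def2-TZVP//B3LYP-D3(BJ)/def2-SVP in the gas phase.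

What do the other kinds of energy make of the same saddle point? Zero-point energy comes in next, and the step shows a barrier that comes to 27.9 kcal/mol above the complex of the two partners, in electronic energy with zero-point energy at ωB97M-V/def2-TZVP//B3LYP-D3(BJ)/def2-SVP in the gas phase. Enthalpy gives a barrier that comes to 26.6 kcal/mol above the complex of the two partners, in enthalpy at ωB97M-V/def2-TZVP//B3LYP-D3(BJ)/def2-SVP in the gas phase. The harmonic treatment of free energy gives a barrier that comes to 32.0 kcal/mol above the complex of the two partners, in free energy (harmonic, 1 atm) at ωB97M-V/def2-TZVP//B3LYP-D3(BJ)/def2-SVP in the gas phase.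

The treatment of low modes after Grimme gives each vibration an entropy between that of a harmonic oscillator and that of a free rotor, closer to the rotor the softer the vibration, while zero-point energy and enthalpy stay harmonic. With it the step has a barrier that comes to 30.2 kcal/mol above the complex of the two partners, in free energy (low modes after Grimme, 1 atm) at ωB97M-V/def2-TZVP//B3LYP-D3(BJ)/def2-SVP in the gas phase.

What does the standard state do? The harmonic treatment now gives a barrier that comes to 32.0 kcal/mol above the complex of the two partners, in free energy (harmonic, 1 M) at ωB97M-V/def2-TZVP//B3LYP-D3(BJ)/def2-SVP in the gas phase. The treatment of low modes gives a barrier that comes to 30.2 kcal/mol above the complex of the two partners, in free energy (low modes after Grimme, 1 M) at ωB97M-V/def2-TZVP//B3LYP-D3(BJ)/def2-SVP in the gas phase.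

What do other levels say about the same geometries? One set of structures, the saddle point and the minima on both sides as optimised at B3LYP-D3(BJ)/def2-SVP, gives a barrier in electronic energy above the complex of the two partners in the gas phase of 25.3 kcal/mol at B3LYP-D3(BJ)/def2-SVP, 27.0 kcal/mol at B3LYP/6-31G(d), 24.9 kcal/mol at M06-2X/6-31G(d), 28.3 kcal/mol at ωB97X-D/def2-SVP and 27.7 kcal/mol at ωB97M-V/def2-TZVP.

Each of these can be set beside the geometry's own level. Here, going from B3LYP-D3(BJ)/def2-SVP to B3LYP/6-31G(d)//B3LYP-D3(BJ)/def2-SVP, in electronic energy in the gas phase, raises the barrier, counted from the complex of the two partners, by 1.7 kcal/mol. Next, going from B3LYP-D3(BJ)/def2-SVP to M06-2X/6-31G(d)//B3LYP-D3(BJ)/def2-SVP, in electronic energy in the gas phase, moves the barrier, counted from the complex of the two partners, by 0.4 kcal/mol: the two values count as about the same. Then, going from B3LYP-D3(BJ)/def2-SVP to ωB97X-D/def2-SVP//B3LYP-D3(BJ)/def2-SVP, in electronic energy in the gas phase, raises the barrier, counted from the complex of the two partners, by 3.0 kcal/mol.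

Does a continuum around the molecules move the saddle point relative to the complex? Four such media are on hand. First, the barrier, counted from the complex of the two partners, moves by 0.6 kcal/mol on the way from the gas phase into a conductor-like polarizable continuum model of acetonitrile, at B3LYP-D3(BJ)/def2-SVP, in electronic energy: the two values count as about the same. Next, the barrier, counted from the complex of the two partners, moves by 0.2 kcal/mol on the way from the gas phase into the SMD (solvation model based on density) continuum model of acetonitrile, at B3LYP-D3(BJ)/def2-SVP, in electronic energy: the two values count as about the same. Then, the barrier, counted from the complex of the two partners, moves by 0.3 kcal/mol on the way from the gas phase into a conductor-like polarizable continuum model of toluene, at B3LYP-D3(BJ)/def2-SVP, in electronic energy: the two values count as about the same. And the barrier, counted from the complex of the two partners, moves by 0.7 kcal/mol on the way from the gas phase into the SMD (solvation model based on density) continuum model of toluene, at B3LYP-D3(BJ)/def2-SVP, in electronic energy: the two values count as about the same.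

Where does the step lead?

The path has a -100.0 kcal/mol reaction energy between the minima at the two ends of the path, in electronic energy at ωB97M-V/def2-TZVP//B3LYP-D3(BJ)/def2-SVP in the gas phase.

It also shows a -97.9 kcal/mol reaction energy between the minima at the two ends of the path, in electronic energy at B3LYP-D3(BJ)/def2-SVP in the gas phase.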